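The bonds to make and break can be read straight off the drawing `CCc1cccc[c:9]1[N+:5]#[C-:3]>>CCc1cccc[c:9]1[C:3]#[N:5]`: C9-C3 forms and C9-N5 breaks. As drawn, from left to right, this step is a rearrangement of an isocyanide to a nitrile. On the left, C9 holds N5 and N5 holds C3, with a formal plus charge on N5 and a formal minus charge on C3. On the right, C9 holds C3 and C3 holds N5, and the formal charges are gone. The C3 and N5 pair is joined on both sides; what changes is which of its ends is bonded to C9. The ethyl group stands on the ring carbon next to C9. The six-membered ring and the ethyl group are the same in both drawings.

Anyone planning around this step has two things to ask. How high is the barrier, and what is the energy balance between the two sides? Then, how far does each figure depend on the level of theory chosen?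

The saddle point and the minima on both sides were optimised at B3LYP-D3(BJ)/def2-SVP, and each other level here is a single point on those geometries. Unless something else is named, an energy here is an electronic energy at B3LYP-D3(BJ)/def2-SVP in the gas phase, and a barrier is counted from the reactant at its lowest located minimum. For this step the calculation finds a barrier of 42.0 kcal/mol in electronic energy above the reactant at its lowest located minimum at B3LYP-D3(BJ)/def2-SVP in the gas phase. For the overall balance it has a reaction energy in electronic energy between the separate, relaxed molecules of the two sides at B3LYP-D3(BJ)/def2-SVP in the gas phase that comes to -19.1 kcal/mol.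

I turn next to the first of the other levels. What becomes of those two figures here? This single point yields a barrier of 38.3 kcal/mol in electronic energy above the reactant at its lowest located minimum at B3LYP/6-31G(d)//B3LYP-D3(BJ)/def2-SVP in the gas phase. For the overall balance it yields a reaction energy in electronic energy between the separate, relaxed molecules of the two sides at B3LYP/6-31G(d)//B3LYP-D3(BJ)/def2-SVP in the gas phase that comes to -21.6 kcal/mol. Set against B3LYP-D3(BJ)/def2-SVP, B3LYP/6-31G(d)//B3LYP-D3(BJ)/def2-SVP lowers the barrier, counted from the reactant at its lowest located minimum, by 3.7 kcal/mol, both in electronic energy in the gas phase.

The last level on my list comes now, and the same two questions apply. This single point comes to a barrier of 38.8 kcal/mol in electronic energy above the reactant at its lowest located minimum at ωB97X-D/def2-TZVP//B3LYP-D3(BJ)/def2-SVP in the gas phase. The overall balance is a reaction energy in electronic energy between the separate, relaxed molecules of the two sides at ωB97X-D/def2-TZVP//B3LYP-D3(BJ)/def2-SVP in the gas phase that comes to -20.5 kcal/mol. Set against B3LYP-D3(BJ)/def2-SVP, ωB97X-D/def2-TZVP//B3LYP-D3(BJ)/def2-SVP lowers the barrier, counted from the reactant at its lowest located minimum, by 3.1 kcal/mol, both in electronic energy in the gas phase.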